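The forecaster could see the structures and the bonds that change, and it could see no number from the calculation: no energy, no length, no charge. The drawing is where anybody starts: `O=C1CC[N+:2](=[CH2:9])[N-:5]1.C[C:1](CO)=[CH2:6]>>C[C@:1]1(CO)[CH2:9][N:2]2CCC(=O)[N:5]2[CH2:6]1`. As drawn, from left to right, this step is a 1,3-dipolar cycloaddition of an azomethine imine to an alkene. Partner A is `[CH2:9]=[N+:2]1CCC(=O)[N-:5]1`, which bears N2, N5 and C9, and partner B is `[CH2:6]=[C:1](C)CO`, which bears C1 and C6.

Read the drawing one partner at a time. Partner A is a ring with two nitrogens side by side. N2 carries the positive charge and a double bond out to the methylene carbon C9. N5 carries the negative charge and is bonded to the ring carbonyl carbon. In partner B, C1 bears a methyl group and a hydroxymethyl group, and a double bond joins it to the methylene end C6. Two bonds form, C9-C1 and N5-C6. C9-N2 drops to a single bond, and C1-C6 drops to a single bond as well. The product is two five-membered rings that share their nitrogen-nitrogen bond. In the product, C1 carries both of its groups and two ring bonds.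

The forecaster reasoned that N5 would be the nucleophilic end of partner A and that C9 would be its electrophilic end. It expected N5 to attack the open methylene carbon C6, and it expected that bond to be well developed at the transition state. The forecaster thought C9 would have a harder reach to C1, the fully substituted and less electrophilic alkene carbon. C9-C1 should be the longer of the two, and the difference between them should be clear. The forecaster judged that the acyl group on N5 would make partner A a good partner. The alkene would bring only weakly donating alkyl groups, and C1 would pay a price on becoming quaternary. The forecaster concluded that the barrier above the complex of the two partners should reflect both pulls. Both forming bonds should still be long at the transition state, and the forecaster pictured it as central.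

Now to the calculation, starting with the path itself. The path has a single stage. The saddle point on it has a single imaginary frequency of 399i cm-1, and of the stretching of the two forming bonds in the imaginary mode, C9-C1 makes up 67%.

Geometry comes next. The optimised structure has C9-C1 at 2.14 Å at the transition state. The forecast of 2.40 Å for C9-C1 was 0.26 Å too long. The other new contact comes out as N5-C6 at 2.21 Å. The forecast of 2.15 Å for N5-C6 was 0.06 Å too short, which counts as a hit. For scale, the finished rings have C9-C1 at 1.55 Å at the product end of the path and N5-C6 at 1.44 Å.

Lengths alone leave open how much bonding has happened, and bond orders speak to that. Here the charges are IAO charges and the bond orders are of Wiberg's kind, in the IAO basis, at B3LYP-D3(BJ)/def2-SVP. The two new contacts carry a bond order of 0.40 for C9-C1 at the transition state and a bond order of 0.33 for N5-C6. The two bonds drawn double in the partners carry a bond order of 1.35 for C9-N2 and a bond order of 1.47 for C1-C6. C9-C1 has covered 42% of the way to its product bond order, and N5-C6 has covered 33% of the way to its product bond order. The two forming bonds have made 37% of their change in bond order on average. On the look of the saddle point, the blind forecast that the transition state would be central does not hold: the transition state is early.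

The frontier orbitals give a first handle on how the partners pair up: the gap from the HOMO of partner A to the LUMO of partner B at B3LYP-D3(BJ)/def2-SVP, 6.6 eV, is larger than the gap from the HOMO of partner B to the LUMO of partner A at B3LYP-D3(BJ)/def2-SVP, 5.2 eV.

That leaves the energy. For everything below, the level is ωB97M-V/def2-TZVP//B3LYP-D3(BJ)/def2-SVP in the gas phase, the energies are given in electronic energy and a barrier is counted from the complex of the two partners, unless something else is named. The step ends with a reaction energy that comes to -32.4 kcal/mol between the minima at the two ends of the path, in electronic energy at ωB97M-V/def2-TZVP//B3LYP-D3(BJ)/def2-SVP in the gas phase. Bending the partners into their saddle-point shapes costs each of them energy, and the electronic distortion energy of partner A at B3LYP-D3(BJ)/def2-SVP in the gas phase, 14.2 kcal/mol, and that of partner B, 14.1 kcal/mol, are about the same. The 14.2 kcal/mol of electronic energy to distort partner A, the 14.1 kcal/mol of electronic energy to distort partner B and the electronic interaction energy of -20.4 kcal/mol between them add up to the barrier of 7.9 kcal/mol in electronic energy above the separated molecules at B3LYP-D3(BJ)/def2-SVP in the gas phase. The calculation gives a 23.5 kcal/mol barrier above the complex of the two partners, in electronic energy at ωB97M-V/def2-TZVP//B3LYP-D3(BJ)/def2-SVP in the gas phase. The blind forecast of 16.0 kcal/mol for the barrier in electronic energy above the complex of the two partners at ωB97M-V/def2-TZVP//B3LYP-D3(BJ)/def2-SVP in the gas phase was 7.5 kcal/mol too low.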